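`CC(=O)[N:1]1[CH2:8][CH:3]=[C:4]1C#N`

A: Start with the drawing. N1, C8, C3 and C4 make a four-membered ring. N1 carries an acetyl group, and C4, its neighbour in the ring, carries a cyano group. C8 is a methylene carbon bonded to N1, and C3 bears one hydrogen and is double-bonded to C4.

B: And the step as drawn?

A: It is `CC(=O)[N:1]1[CH2:8][CH:3]=[C:4]1C#N>>CC(=O)/[N:1]=[C:4](\C#N)[CH:3]=[CH2:8]`. As drawn, from left to right, this step is a ring opening of N-acyl-2-azetines to N-acyl-1-azadienes.

B: Then read the bonds off both sides for me.

A: N1-C8 breaks, and with it the ring is gone. Reading the product as drawn, N1-C4 rises to a double bond, C3-C8 rises to a double bond, and C4-C3 drops to a single bond. The acetyl group stays on N1 and the cyano group stays on C4.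

B: Where were the structures found?

A: The saddle point and the minima on both sides were optimised at B3LYP-D3(BJ)/def2-SVP. The levels B3LYP/6-31G(d) and M06-2X/6-31G(d) are single points on those structures.

B: So two things are open. How high is the saddle point above the reactant, and how far does that number differ from level to level?

A: We need the convention for the energies now: unless something else is named, an energy here is an electronic energy at B3LYP-D3(BJ)/def2-SVP in the gas phase and a barrier is counted from the reactant at its lowest located minimum.

B: Take the shifts ahead of the barriers. What does the first single-point level do?

A: Going from B3LYP-D3(BJ)/def2-SVP to B3LYP/6-31G(d)//B3LYP-D3(BJ)/def2-SVP, in electronic energy in the gas phase, lowers the barrier, counted from the reactant at its lowest located minimum, by 1.7 kcal/mol.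

B: And the second, with its different name but the same basis set?

A: Going from B3LYP-D3(BJ)/def2-SVP to M06-2X/6-31G(d)//B3LYP-D3(BJ)/def2-SVP, in electronic energy in the gas phase, raises the barrier, counted from the reactant at its lowest located minimum, by 3.3 kcal/mol.

B: What are the barriers themselves, in that order?

A: Keeping the structures of the saddle point and of the minima on both sides as B3LYP-D3(BJ)/def2-SVP gave them, the barrier in electronic energy above the reactant at its lowest located minimum in the gas phase is 36.6 kcal/mol at B3LYP-D3(BJ)/def2-SVP, 34.9 kcal/mol at B3LYP/6-31G(d) and 39.9 kcal/mol at M06-2X/6-31G(d).

B: One more question on the open-chain end. What is the energy of the product relative to the reactant at each level?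

A: The step carries a -8.1 kcal/mol reaction energy at B3LYP-D3(BJ)/def2-SVP in the gas phase, in electronic energy, between the reactant and the product, each at its lowest located minimum. Next comes a -10.0 kcal/mol reaction energy at B3LYP/6-31G(d)//B3LYP-D3(BJ)/def2-SVP in the gas phase, in electronic energy, between the reactant and the product, each at its lowest located minimum. Then comes a -6.7 kcal/mol reaction energy at M06-2X/6-31G(d)//B3LYP-D3(BJ)/def2-SVP in the gas phase, in electronic energy, between the reactant and the product, each at its lowest located minimum.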